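What can be read off `N#C[C:9](=[CH2:4])[CH2:7][CH2:6][C:1](C#N)=[CH2:3]` before any energy is asked for? C1 and C9 each carry a cyano group, and each is doubly bonded to a terminal methylene, C3 and C4. Between C9 and C1 runs the two-carbon bridge of C7 and C6. In the step, C4-C3 forms and C7-C6 breaks. C9-C7 rises to a double bond, as does C6-C1. C4-C9 drops to a single bond, and so does C1-C3. The reacting atoms form a ring of six at the transition state, in the boat shape. The product `C=C(C#N)CCC(=C)C#N` is drawn as the same compound with its atoms permuted.

What would one expect from that alone? The forecaster reasoned that identical compounds on both sides should leave no energy difference between them. For the barrier, the forecaster reasoned that the boat should cost extra over a chair through eclipsing and through repulsion between the two allyl-like halves. It reasoned that the cyano groups on C1 and C9 should take up radical or anionic character there, so that the barrier should be reduced against the unsubstituted diene.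

Before a number can mean anything, its convention has to be known: barriers are counted from the reactant at its lowest located minimum; unless something else is named they are given in electronic energy, in the gas phase, at ωB97M-V/def2-TZVP//B3LYP-D3(BJ)/def2-SVP. How do the two sides compare? The blind forecast of 0.0 kcal/mol for the reaction energy in electronic energy between the separate, relaxed molecules of the two sides at ωB97M-V/def2-TZVP//B3LYP-D3(BJ)/def2-SVP in the gas phase came out exactly right, which counts as a hit. How high is the saddle point? The calculation finds a 46.6 kcal/mol barrier in electronic energy above the reactant at its lowest located minimum at ωB97M-V/def2-TZVP//B3LYP-D3(BJ)/def2-SVP in the gas phase. On the height of that climb, the blind forecast of 31.0 kcal/mol for the barrier in electronic energy above the reactant at its lowest located minimum at ωB97M-V/def2-TZVP//B3LYP-D3(BJ)/def2-SVP in the gas phase came out 15.6 kcal/mol too low.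

Is this the only way of counting? Taken from another starting point, the same saddle point has a 43.7 kcal/mol barrier in electronic energy above the minimum at the reactant end of the path at ωB97M-V/def2-TZVP//B3LYP-D3(BJ)/def2-SVP in the gas phase. And what do other levels make of the same geometries? Side by side, the barrier in electronic energy above the reactant at its lowest located minimum in the gas phase, always with the saddle point and the minima on both sides as optimised at B3LYP-D3(BJ)/def2-SVP, comes to 39.9 kcal/mol at B3LYP-D3(BJ)/def2-SVP, 44.4 kcal/mol at M06-2X/6-311+G(d,p), 46.3 kcal/mol at ωB97X-D/def2-SVP, 46.4 kcal/mol at ωB97X-D/def2-TZVP and 46.6 kcal/mol at ωB97M-V/def2-TZVP. As shifts against the level of the geometry: set against B3LYP-D3(BJ)/def2-SVP, M06-2X/6-311+G(d,p)//B3LYP-D3(BJ)/def2-SVP raises the barrier, counted from the reactant at its lowest located minimum, by 4.6 kcal/mol, both in electronic energy in the gas phase. Next, set against B3LYP-D3(BJ)/def2-SVP, ωB97X-D/def2-SVP//B3LYP-D3(BJ)/def2-SVP raises the barrier, counted from the reactant at its lowest located minimum, by 6.4 kcal/mol, both in electronic energy in the gas phase. With the other basis set, set against B3LYP-D3(BJ)/def2-SVP, ωB97X-D/def2-TZVP//B3LYP-D3(BJ)/def2-SVP raises the barrier, counted from the reactant at its lowest located minimum, by 6.6 kcal/mol, both in electronic energy in the gas phase.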